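I start with the drawn structures. The first partner is `CO[C:5]1=[CH:8][CH:7]=[CH:9]C1`, a five-membered ring. C5 carries a methoxy group. C5-C8 and C7-C9 are its double bonds. The second partner is `N#C/[CH:3]=[CH:4]/Cl`. C3 carries the cyano group and C4 carries the chlorine.

What must change? C5-C4 forms. C9-C3 forms. C8-C7 rises to a double bond. C5-C8 drops to a single bond, C7-C9 drops to a single bond, and C4-C3 drops to a single bond. At the transition state the reacting atoms make a ring of six, in the exo shape. The product is `CO[C@]12C=C[C@H](C1)[C@H](C#N)[C@H]2Cl`.

Now the expectation, with no number in hand. The forecaster reasoned that the ring already fixes the diene in the shape it needs, so that no price would be paid for turning it. It thought the methoxy group would make the diene a good donor toward a partner whose cyano group makes it an acceptor. The forecaster judged the pairing of C5 with C4 to be the poorer match of polarisation, and it expected the barrier to go up somewhat for that. For the reaction energy it reasoned that two pi bonds would be traded for two sigma bonds, and it expected the bicyclic skeleton to take back a portion.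

I need a convention: energies are given in electronic energy at ωB97M-V/def2-TZVP//B3LYP-D3(BJ)/def2-SVP in the gas phase, unless something else is named, and a barrier is counted from the separated molecules. I commit to that zero, and the calculation finds a barrier of 15.4 kcal/mol in electronic energy above the separated molecules at ωB97M-V/def2-TZVP//B3LYP-D3(BJ)/def2-SVP in the gas phase. On the climb, the blind forecast of 16.5 kcal/mol for the barrier in electronic energy above the separated molecules at ωB97M-V/def2-TZVP//B3LYP-D3(BJ)/def2-SVP in the gas phase lies 1.1 kcal/mol over the calculated value and counts as a hit. The product side comes with a reaction energy in electronic energy between the separate, relaxed molecules of the two sides at ωB97M-V/def2-TZVP//B3LYP-D3(BJ)/def2-SVP in the gas phase that comes to -29.1 kcal/mol. The blind forecast of -32.0 kcal/mol for the reaction energy in electronic energy between the separate, relaxed molecules of the two sides at ωB97M-V/def2-TZVP//B3LYP-D3(BJ)/def2-SVP in the gas phase lies 2.9 kcal/mol under the calculated value.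

Next I change the starting point. The same saddle point then has a barrier of 21.1 kcal/mol in electronic energy above the complex of the two partners at ωB97M-V/def2-TZVP//B3LYP-D3(BJ)/def2-SVP in the gas phase.

Then the level, geometries untouched. With the saddle point and the minima on both sides kept as optimised at B3LYP-D3(BJ)/def2-SVP, the barrier in electronic energy above the separated molecules in the gas phase comes to 9.9 kcal/mol at B3LYP-D3(BJ)/def2-SVP, 9.3 kcal/mol at B3LYP-D3(BJ)/6-31G(d), 11.0 kcal/mol at PBE0-D3(BJ)/def2-TZVP and 15.4 kcal/mol at ωB97M-V/def2-TZVP. One shift I note: set against B3LYP-D3(BJ)/def2-SVP, PBE0-D3(BJ)/def2-TZVP//B3LYP-D3(BJ)/def2-SVP raises the barrier, counted from the separated molecules, by 1.1 kcal/mol, both in electronic energy in the gas phase.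

The medium comes at the end. For acetonitrile, going from the gas phase to the SMD (solvation model based on density) continuum model of acetonitrile at B3LYP-D3(BJ)/def2-SVP, in electronic energy, raises the barrier, counted from the separated molecules, by 1.1 kcal/mol. For toluene, going from the gas phase to the SMD (solvation model based on density) continuum model of toluene at B3LYP-D3(BJ)/def2-SVP, in electronic energy, raises the barrier, counted from the separated molecules, by 1.3 kcal/mol.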